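Take the step as drawn: `CC(=O)[N-:1]/[N+:9](C)=[N:3]/C.C[C:8](CC#N)=[CH2:6]>>CC(=O)[N:1]1[N:9](C)[N:3](C)[CH2:6][C@:8]1(C)CC#N`. Which bonds have to be made? N3-C6 forms and N1-C8 forms, two new bonds between the two molecules. Which bonds have to give way? N3-N9 drops to a single bond, and C6-C8 drops to a single bond. The step drawn here, read from left to right, is a 1,3-dipolar cycloaddition of an azimine to an alkene.

Now meet the partners. The azimine, `C/[N:3]=[N+:9](\C)[N-:1]C(C)=O`, is a chain of three nitrogens: N1, N9 and N3. Where do the formal charges sit? N1 carries the negative one and N9 the positive one, and N9 is joined to N3 by a double bond. The bond N9-N1 is drawn single here and single again in the product. What hangs on the chain? N1 bears an acetyl group, so a carbonyl carbon stands right beside the atom that takes on a new carbon. N9, the central nitrogen, bears a methyl group, and N3 bears a methyl group of its own.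

The alkene, `[CH2:6]=[C:8](C)CC#N`, has its double bond between C6 and C8. C6 is a bare methylene end, with two hydrogens on it. C8 is the substituted end: it carries a methyl group and a cyanomethyl group, and the cyano group stands one carbon removed from C8. So the two ends of the alkene differ, and you can ask what pairs with what. N3, with its methyl group, goes to the methylene end C6. N1, with its acetyl group, goes to the substituted end C8.

What do you hold at the end? The product, `CC(=O)[N:1]1[N:9](C)[N:3](C)[CH2:6][C@:8]1(C)CC#N`, has a saturated ring of five atoms: N1, N9, N3, C6 and C8. The three nitrogens keep their groups, acetyl on N1 and methyl on N9 and N3, and the formal charges are gone. C6 is now a ring methylene between N3 and C8. C8 is a ring carbon with four different neighbours: N1, C6, the methyl group and the cyanomethyl group, drawn with one definite configuration.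

At the saddle point the reacting atoms form a ring of five atoms, and the shape is endo. How far along the path do the two forming bonds stand there?

How far a bond has come means the share that it has made of its change in Wiberg bond order between the path's two ends; energies are electronic, at B3LYP-D3(BJ)/def2-SVP, in the gas phase, counted from the complex of the two partners. 18.1 kcal/mol up to the saddle point, -29.6 kcal/mol from end to end of the path. The saddle point in numbers: N3-C6 2.01 Å (bond order 0.46) and N1-C8 2.30 Å (bond order 0.30). On the mean the two forming bonds have come 39% of their way at the saddle point; the 45 steps of its class computed alike show a median of 39%, eight of ten between 35% and 41%: this step lies inside that span. Cut in two at their median reaction energy, -26.9 kcal/mol, these steps part so: the more downhill half has its saddle points at a median of 38%, the other half at 40%: in this class the bonds have come less far at the saddle points of the more downhill steps; this step is of the more downhill half. Beside two other classes computed alike, from the most downhill on, each with its median reaction energy and the median of how far the bonds have come at its saddle points: 120 steps of the kind an epoxidation of an alkene by a peracid (the Prilezhaev reaction): -52.6 kcal/mol, 28%; this step's own class, 45 steps: -26.9 kcal/mol, 39%; 509 steps of the kind a Cope rearrangement: -2.0 kcal/mol, 49%. In this step's class the bonds have come within 4 points of the class's median in eight of ten or more of the steps: so much to allow for on a next step of the class; less far the more downhill that next step is.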